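Notes to self on a blind forecast. What the forecaster could see: the two drawn structures, the list of changing bonds, and the level and medium that were asked for. What it could not see: any number from the calculation.

The structures, read plainly. The reactant is `C#C[CH2:1][O:6][NH:3]CC`. C1 is a methylene carbon that carries an ethynyl group and is bonded to O6. O6 is bonded to N3, and N3 carries one hydrogen and an ethyl group. The product is `C#C[CH2:1][N@@H+:3](CC)[O-:6]`. There C1 is bonded to N3, N3 has a formal positive charge and O6 a formal negative one. Between the two pictures C1-N3 forms and C1-O6 breaks. O6 and N3 are bonded on both sides, so the three reacting atoms make a ring of three at the transition state.

Now the reasoning of the forecast. The forecaster pictured the nitrogen lone pair reaching C1 from roughly the same side as the departing oxygen. It reasoned that overlap in such a three-centre arrangement would be poor, so the barrier should be high compared with an ordinary backside displacement. The forecaster thought that the propargyl group could spread the positive charge building on C1, which should take something off the barrier. It reasoned that the ethyl group would make N3 a somewhat better nucleophile. The forecaster argued that a charge-separated product with nothing around it to stabilise the charges should lie above the reactant, and it inferred that the transition state would be late. For the geometry it expected a forming bond already fairly short and a breaking bond considerably stretched, and it guessed that the forming bond would be slightly longer than the breaking one.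

Next, the saddle point itself. The calculation gives lengths of 1.84 Å for C1-N3 and 1.92 Å for C1-O6 at the transition state. The guess that the forming bond would be slightly longer than the breaking one does not hold: the forming bond is the shorter. A note on definitions for what comes next: by bond order is meant the Wiberg bond order in the IAO basis, by charge the IAO charge, at B3LYP-D3(BJ)/def2-SVP on the data set's geometries. At the saddle point the calculation gives a bond order of 0.46 for C1-N3 at the transition state and a bond order of 0.40 for C1-O6. On the share of each bond's change: C1-N3 has made 50% of its change in bond order, and C1-O6 has made 64% of its change in bond order. For the pair, the two forming and breaking bonds have made 57% of their change in bond order on average. The charges of the three ring atoms come out as a charge of -0.09 e on N3, a charge of -0.03 e on C1 and a charge of -0.59 e on O6.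

Then the energies, with the convention written down once: barriers are counted from the reactant as the data set optimised it on its own; unless something else is named they are given in electronic energy, in the gas phase, at B3LYP-D3/TZVP. The saddle point and the energies, at B3LYP-D3/TZVP, come from the RGD1 data set, which assigned the saddle point to this reaction with a trained classifier and reports no path followed from it at a DFT level; ours, on the data set's geometries, are the bond orders and charges, at B3LYP-D3(BJ)/def2-SVP. For the forward direction the calculation gives a 72.3 kcal/mol barrier in electronic energy at B3LYP-D3/TZVP in the gas phase (above the reactant as the data set optimised it on its own). Between the two sides it gives a reaction energy in electronic energy at B3LYP-D3/TZVP in the gas phase (between the molecules of the two sides, each as the data set optimised it on its own) that comes to 10.8 kcal/mol. For the way back it gives a 61.5 kcal/mol reverse barrier in electronic energy at B3LYP-D3/TZVP in the gas phase (above the product as the data set optimised it on its own).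

Item by item, for my own calibration. On the barrier: the blind forecast of 46.0 kcal/mol for the barrier in electronic energy at B3LYP-D3/TZVP in the gas phase (above the reactant as the data set optimised it on its own) came out 26.3 kcal/mol too low. On the position of the saddle point: the blind forecast that the transition state would be late does not hold: the saddle point is central. On the forming bond: the blind forecast of 2.05 Å for C1-N3 at the transition state came out 0.21 Å too long. On the breaking bond: the forecast of 1.95 Å for C1-O6 came out 0.03 Å too long, which counts as a hit.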